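Bonds to account for in `C[C:1](=[O:10])[C:9](C1OCCO1)=[C:2]=[O:8].C[C:6]#[CH:3]>>C[c:1]1[o:10][c:6](C)[cH:3][c:2](=[O:8])[c:9]1C1OCCO1`: O10-C6 and C2-C3 are the two new ones, and every other change sits in bonds that already exist.

The step drawn here, read from left to right, is a [4+2] cycloaddition of an alpha-oxoketene with an alkyne to a 4H-pyran-4-one.

Notes to self, reading the partners off the drawing. In the ketene partner, C2 is the ketene carbon, doubly bonded to O8 on one side and to C9 on the other. C9 is the ketene's second carbon, and it carries two groups. One is the acetyl group, whose carbonyl carbon is C1, with O10 doubly bonded to it and a methyl group on it. The other is a dioxolane ring, a cyclic acetal, attached through the ring carbon that stands between its two oxygens. So the atoms that react in this partner form a chain of four: O10, C1, C9, C2, with O10 at one end and C2 at the other.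

The second partner is propyne, a terminal alkyne, and it supplies two atoms. C6 carries the methyl group and C3 carries the terminal hydrogen, with a triple bond between them.

Now join the ends. O10 bonds to C6, the methyl-bearing alkyne carbon, and C2 bonds to C3, the hydrogen-bearing one. The new ring of the product has six members: five carbons and one oxygen. Inside the old chain the bonds shift: O10-C1 drops to a single bond, C1-C9 rises to a double bond, and C9-C2 drops to a single bond. C6-C3 is triple in propyne and double in the product. O8 stays on C2 and ends up as the carbonyl oxygen of the pyranone, with C2 across the ring from O10.

Checking the substituents in the product: O10 has C1 and C6 as its ring neighbours, and each of those carries a methyl group. C9 keeps the dioxolane ring and stands right beside the carbonyl carbon C2. C3 keeps its hydrogen and is the one carbon of the new ring with no substituent. So one new bond, O10-C6, ends at a methyl-bearing carbon, and the other, C2-C3, ends at a hydrogen-bearing carbon, with the acetal-bearing C9 directly attached to C2. The dioxolane ring stays intact as a spectator group on C9.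

The question now is how far O10-C6 and C2-C3 have come at the saddle point.

Energies are electronic, at B3LYP-D3(BJ)/def2-SVP in the gas phase, counted from the complex of the two partners; how far a bond has come means the share made of its change in Wiberg bond order between the path's two ends.

This step's barrier is 20.7 kcal/mol and its reaction energy -55.8 kcal/mol.

The saddle point has O10-C6 at 2.32 Å (bond order 0.12) and C2-C3 at 1.99 Å (bond order 0.39).

There the two forming bonds have come 24% of their way on the mean; in its class, 244 steps computed alike, the median is 24% and eight of ten lie between 15% and 27%: this step lies inside that span.

Cut in two at their median reaction energy, -58.4 kcal/mol, these steps part so: the more downhill half has its saddle points at a median of 23%, the other half at 25%: in this class the bonds have come less far at the saddle points of the more downhill steps; this step is of the less downhill half.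

Three classes computed alike, in the order of their median reaction energies, each with that median and with the median of how far the bonds have come at its saddle points: this step's own class, 244 steps: -58.4 kcal/mol, 24%; 62 steps of the kind a 1,3-dipolar cycloaddition of a nitrone to an imine: -12.4 kcal/mol, 44%; 73 steps of the kind a 1,5-electrocyclisation of a vinyldiazo compound to a 3H-pyrazole: -2.4 kcal/mol, 41%.

Of every 100 steps of this step's class 0 have the bond in O10-C6's place further along at the saddle point, 67 the one in C2-C3's place, and in 33 the two are level or no call can be made; in this step C2-C3 is the further along.

In this step's class the bonds have come within 9 points of the class's median in eight of ten or more of the steps: so much to allow for on a next step of the class; less far the more downhill that next step is. At the more reliable ωB97M-V/def2-TZVP the median reaction energy for the 1,5-electrocyclisation of a vinyldiazo compound to a 3H-pyrazole would be about -9 kcal/mol in place of -2.4 kcal/mol.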